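`C[C:9]#[N+:6][CH-:3][C:8](Oc1ccccc1)=[CH2:4]>>C[C:9]1=[N:6][CH:3]=[C:8](Oc2ccccc2)[CH2:4]1`

`C[C:9]#[N+:6][CH-:3][C:8](C(F)(F)F)=[CH2:4]>>C[C:9]1=[N:6][CH:3]=[C:8](C(F)(F)F)[CH2:4]1`

Each of the two reactions drawn here, read from left to right, is a 1,5-electrocyclisation of a C-vinyl nitrile ylide.

The single change between the two structures is the group on C8: the phenoxy member carries a phenoxy group there, bound through its oxygen, and the trifluoromethyl member carries a trifluoromethyl group, bound through its carbon. Everything else in the two reactants is the same. Each is an open chain with a methyl group on C9, C9 triply bonded to N6, N6 bonded to C3, a carbon with one hydrogen, and C3 bonded to C8, which is doubly bonded to the methylene end C4. The formal charges are plus on N6 and minus on C3. In both reactions one bond forms, C9-C4, and no bond is drawn as breaking. C3-C8 rises to a double bond, C8-C4 drops to a single bond, and C9-N6 drops to a double bond. The changed group sits on C8, an atom that keeps all its neighbours and is directly bonded to C4, one end of the forming bond. Each product is a neutral ring of five atoms, C9, N6, C3, C8 and C4, with the methyl group on C9 and the member's own group on C8.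

The barriers are given in electronic energy, in the gas phase; gaps of 1.0 kcal/mol or less are left uncalled; no structure is optimised anew for either level: the geometries are those of B3LYP-D3(BJ)/def2-SVP; for either member a barrier is the height above the reactant at its lowest located minimum. The barriers at B3LYP-D3(BJ)/def2-SVP are 13.6 kcal/mol for the phenoxy member and 13.6 kcal/mol for the trifluoromethyl member, alike to the tenth and so too close to call. At ωB97M-V/def2-TZVP the calculation gives 11.4 kcal/mol for the phenoxy member and 10.2 kcal/mol for the trifluoromethyl member: the trifluoromethyl member has the lower barrier, by 1.2 kcal/mol. With the change of level the phenoxy member's barrier moves by -2.2 kcal/mol and the trifluoromethyl member's by -3.4 kcal/mol; taken as the trifluoromethyl member's barrier less the phenoxy member's, the gap is 0.0 kcal/mol at B3LYP-D3(BJ)/def2-SVP and -1.2 kcal/mol at ωB97M-V/def2-TZVP, a move of 1.2 kcal/mol. For the 112 pairs counted in this class, which 98 reactions make up, barriers move by 2.3 kcal/mol in the median, gaps by 0.4 kcal/mol, each taken without its sign; in eight of ten pairs the gap moves by 0.8 kcal/mol at most; where the gap is called at B3LYP-D3(BJ)/def2-SVP, in 57 pairs, the order holds at ωB97M-V/def2-TZVP in 44, turns in none and is too close to call in 13; this pair is among those counted. Turning to a further pair of the class, the estimate of the gap at ωB97M-V/def2-TZVP is the gap at B3LYP-D3(BJ)/def2-SVP, to within 0.8 kcal/mol in eight cases of ten; against a gap's 0.4 kcal/mol, a barrier's own median move is 2.3 kcal/mol: twice as much or more; how true either level is lies outside these numbers. With 1.2 kcal/mol, the move of this pair's gap lies beyond the allowance of 0.8 kcal/mol; at B3LYP-D3(BJ)/def2-SVP the two are too close to call; at ωB97M-V/def2-TZVP the trifluoromethyl member has the lower barrier.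

How often such an estimate holds was counted on some computed cases of the class; for further cases it may hold less often.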